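`CCC(=O)[C:6]#[N+:5][S-:1].COC(=O)[C:8]#[C:2]C(F)(F)F`

Two bonds have to be made here: C6-C2 forms between the nitrile carbon of one molecule and the alkyne carbon that carries the trifluoromethyl group, and S1-C8 forms between the terminal sulfur of that same molecule and the alkyne carbon that carries the ester group. Two triple bonds as drawn become ring bonds of the product: C6-N5 on the one side and C2-C8 on the other. The whole reaction, with labels on the reacting atoms, is `CCC(=O)[C:6]#[N+:5][S-:1].COC(=O)[C:8]#[C:2]C(F)(F)F>>CCC(=O)[c:6]1[n:5][s:1][c:8](C(=O)OC)[c:2]1C(F)(F)F`.

One molecule is `CCC(=O)[C:6]#[N+:5][S-:1]`, a nitrile sulfide. It is a chain of three atoms, C6, N5 and S1, with a formal positive charge on N5 and a formal negative charge on S1. C6 carries a propanoyl group: a ketone carbonyl bonded directly to C6, with an ethyl group on the carbonyl carbon. N5 and S1 carry no other group.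

The other molecule is `COC(=O)[C:8]#[C:2]C(F)(F)F`, an alkyne with a group on each end. C8 carries a methyl ester group, attached through the ester's carbonyl carbon, and C2 carries a trifluoromethyl group. Neither alkyne carbon has a hydrogen.

The product is `CCC(=O)c1nsc(C(=O)OC)c1C(F)(F)F`, an isothiazole, a five-membered ring of three carbons, one nitrogen and one sulfur. In the labelled form, `CCC(=O)[c:6]1[n:5][s:1][c:8](C(=O)OC)[c:2]1C(F)(F)F`, the ring runs S1, N5, C6, C2, C8 and back to S1. The propanoyl group stays on C6, next to N5. The trifluoromethyl group stays on C2, the middle one of the three ring carbons. The methyl ester group stays on C8, next to S1. Every atom of both molecules ends up in the product, and no by-product is drawn.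

This reaction's class has a card, which rests on 39 reactions of our own computing; each is, as drawn, a 1,3-dipolar cycloaddition of a nitrile sulfide to an alkyne, and has a path that joins its two ends; all of them pair a nitrile sulfide with an internal alkyne, and vary in the group on the nitrile sulfide's carbon and in the group on the beta carbon of the alkynoate. At ωB97M-V/def2-TZVP//B3LYP-D3(BJ)/def2-SVP in the gas phase, all energies are electronic; a barrier counts from the separated molecules. The card's median barrier is 5.6 kcal/mol, and eight of ten of its barriers lie between 2.6 kcal/mol and 9.3 kcal/mol. As an estimate for a member left out, the median of the others has a mean absolute error of 2.5 kcal/mol; for 44% of the members it lies within two kcal/mol. The card's estimate for this reaction, made without it, comes to 5.9 kcal/mol. Its calculated barrier is 5.3 kcal/mol. That lies inside the span of the card's middle eight tenths. The estimate came out 0.6 kcal/mol too high, a miss smaller than the card's mean error of 2.5 kcal/mol. At the saddle point, for C6-C2 the card's middle eight tenths run from 2.30 Å to 2.51 Å, the card's estimate is 2.41 Å, the calculated length 2.52 Å; for S1-C8 the card's middle eight tenths run from 2.61 Å to 2.88 Å, the card's estimate is 2.71 Å, the calculated length 2.60 Å. By how far its bonds have changed, this is an early transition state.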